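The forecaster could see the drawn molecules, the bonds that change, the level and the medium; it could see no energy, no length and no charge. The reaction as drawn is `C[CH3:9].C[N:3](N)[C:1]#N>>C[NH:3]N.C[CH2:9][C:1]#N`. Partner A is `C[CH3:9]`, which bears H9 and C9, and partner B is `C[N:3](N)[C:1]#N`, which bears C1 and N3.

Start with what the drawing offers. C9 is a carbon of ethane and carries H9. In partner B, N3 carries a methyl group and an amino group, and it is joined to C1, the carbon of the cyano group. Four bonds change: C1-C9 and N3-H9 form, while C9-H9 and N3-C1 break. H9 moves to N3 and the cyano group moves to C9, which leaves `C[NH:3]N` and `C[CH2:9][C:1]#N`. At the transition state C1, C9, H9 and N3 form a ring of four atoms.

The forecaster reasoned that nothing here would lower the barrier much. The forecaster judged the carbon-hydrogen bond of ethane to be strong, with no stabilising neighbour. The forecaster expected a bent hydrogen transfer, forced by the small ring. The lone pair on N3 and the amino group beside it should make N3 a reasonable acceptor for the hydrogen. The forecaster thought that donation from N3 would weaken N3-C1 a little, but that is wrong for donation into the cyano group, which strengthens this bond. The cyano group should let C1 accept some negative charge along the path. These features should keep the barrier from being extreme, but it would still stay in the range of four-centre exchanges between saturated molecules. The forecaster reasoned that the new carbon-carbon bond and the new nitrogen-hydrogen bond would make the exchange modestly favourable. A transition state near the middle of the path should come from that. The forecaster concluded with four guesses: a figure for the barrier, a stretched length for C1-C9, a stretched length for C9-H9, and a central transition state.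

Now the computed transition state, beginning with the motion that crosses it. This structure has a single imaginary frequency of 1777i cm-1. Of the stretching of the four forming and breaking bonds in the imaginary mode, C9-H9 makes up 62%, and of the stretching of the four forming and breaking bonds in the imaginary mode, N3-H9 makes up 38%.

The climb comes next. Barriers are counted from the separated molecules; unless something else is named they are given in electronic energy, in the gas phase, at M06-2X/def2-TZVP//B3LYP-D3(BJ)/def2-SVP. Keeping the structures of the saddle point and of the minima on both sides as B3LYP-D3(BJ)/def2-SVP gave them, the barrier in electronic energy above the separated molecules in the gas phase is 85.5 kcal/mol at B3LYP-D3(BJ)/def2-SVP, 87.9 kcal/mol at ωB97M-V/def2-TZVP and 88.1 kcal/mol at M06-2X/def2-TZVP. The blind forecast of 65.0 kcal/mol for the barrier in electronic energy above the separated molecules at M06-2X/def2-TZVP//B3LYP-D3(BJ)/def2-SVP in the gas phase lies 23.1 kcal/mol under the calculated value. The exchange as a whole comes with a reaction energy in electronic energy between the separate, relaxed molecules of the two sides at M06-2X/def2-TZVP//B3LYP-D3(BJ)/def2-SVP in the gas phase that comes to -5.5 kcal/mol.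

Turn to the ring itself, and to the bond that ethane gives up. The calculation has a C9-H9 distance of 1.10 Å at the reactant end of the path and a C9-H9 distance of 1.54 Å at the transition state. The forecast of 1.35 Å for C9-H9 is 0.19 Å shorter than the calculated value. The new carbon-carbon bond shows a C1-C9 distance of 1.46 Å at the product end of the path and a C1-C9 distance of 2.09 Å at the transition state. The forecast of 2.10 Å for C1-C9 is 0.01 Å longer than the calculated value and counts as a hit. The bond from the hydrogen to nitrogen shows an N3-H9 distance of 1.02 Å at the product end of the path and an N3-H9 distance of 1.23 Å at the transition state. The link between nitrogen and the cyano carbon shows an N3-C1 distance of 1.34 Å at the reactant end of the path and an N3-C1 distance of 1.47 Å at the transition state.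

What about the electrons in these bonds? The bond orders are of Wiberg's kind, in the IAO basis and the charges are IAO charges, at B3LYP-D3(BJ)/def2-SVP. The moving hydrogen appears as H9 with a charge of 0.12 e at the reactant end of the path and H9 with a charge of 0.28 e at the transition state. Its old carbon appears as C9 with a charge of -0.37 e at the reactant end of the path and C9 with a charge of -0.48 e at the transition state. Between the molecules, partner A has given up 0.03 e of charge at the transition state, and partner B has taken up 0.03 e of charge at the transition state.

How far has each bond come? C9-H9 has covered 71% of the way to its product bond order at the transition state, and N3-H9 has covered 54% of the way to its product bond order. On the carbon side of the ring, C1-C9 has covered 34% of the way to its product bond order, and N3-C1 has covered 25% of the way to its product bond order. The path runs in one stage, and along the path C9-H9 and N3-H9 change together. The four forming and breaking bonds have made 46% of their change in bond order on average at the transition state, with a synchronicity of 0.76 at the transition state. On the look of the transition state, the blind forecast that the transition state would be central holds: the transition state is central.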